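`N#C[C:1]#[N+:6][O-:9].C[C:4](c1ccc(OC(F)(F)F)cc1)=[S:5]`

Two bonds have to be made, C1-S5 and O9-C4, in this step: `N#C[C:1]#[N+:6][O-:9].C[C:4](c1ccc(OC(F)(F)F)cc1)=[S:5]>>C[C@:4]1(c2ccc(OC(F)(F)F)cc2)[O:9][N:6]=[C:1](C#N)[S:5]1`. Nothing as drawn is broken outright. C1-N6 drops to a double bond. S5-C4 drops to a single bond. As drawn, from left to right, this step is a 1,3-dipolar cycloaddition of a nitrile oxide to a thiocarbonyl group.

I read the partners atom by atom. In `N#C[C:1]#[N+:6][O-:9]`, C1 carries the cyano group and is joined to N6, and N6 is joined to O9. The drawing puts a formal plus charge on N6 and a formal minus charge on O9. In `C[C:4](=[S:5])c1ccc(OC(F)(F)F)cc1`, C4 carries a methyl group and the aryl ring with its trifluoromethoxy group, and S5 is the sulfur on C4.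

Now I walk round the product, `C[C@:4]1(c2ccc(OC(F)(F)F)cc2)[O:9][N:6]=[C:1](C#N)[S:5]1`. From C4 I go to O9, then N6, then C1, then S5, and back to C4. That makes a ring of five atoms, with both formal charges gone. C4 ends up with four different substituents.

The structures are settled, and three questions stay open. How high is the climb from the complex of the two partners? How far does that number move when the energy method changes on the same geometries? Where does the step end?

I fix my terms now: the setting, unless another is named: electronic energy, ωB97M-V/def2-TZVP//B3LYP-D3(BJ)/def2-SVP, the gas phase, with a barrier measured from the complex of the two partners. The saddle point stands at a barrier that comes to 12.6 kcal/mol above the complex of the two partners, in electronic energy at ωB97M-V/def2-TZVP//B3LYP-D3(BJ)/def2-SVP in the gas phase.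

Next I hold the geometries still and change only the energy method. Side by side, the barrier in electronic energy above the complex of the two partners in the gas phase, always with the saddle point and the minima on both sides as optimised at B3LYP-D3(BJ)/def2-SVP, comes to 10.5 kcal/mol at B3LYP-D3(BJ)/def2-SVP, 9.5 kcal/mol at B3LYP-D3(BJ)/6-31G(d), 10.2 kcal/mol at B3LYP-D3(BJ)/def2-TZVP, 13.8 kcal/mol at M06-2X/6-31G(d) and 12.6 kcal/mol at ωB97M-V/def2-TZVP.

I compare two of these with the values from the level that made the geometries. For the first pair, in electronic energy in the gas phase, the change from B3LYP-D3(BJ)/def2-SVP to B3LYP-D3(BJ)/def2-TZVP//B3LYP-D3(BJ)/def2-SVP moves the barrier, counted from the complex of the two partners, by 0.3 kcal/mol: the two values count as about the same. For the second pair, in electronic energy in the gas phase, the change from B3LYP-D3(BJ)/def2-SVP to M06-2X/6-31G(d)//B3LYP-D3(BJ)/def2-SVP raises the barrier, counted from the complex of the two partners, by 3.3 kcal/mol.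

Last comes the end of the path. I note a reaction energy that comes to -25.2 kcal/mol between the minima at the two ends of the path, in electronic energy at B3LYP-D3(BJ)/def2-SVP in the gas phase. I also note a reaction energy that comes to -38.8 kcal/mol between the minima at the two ends of the path, in electronic energy at ωB97M-V/def2-TZVP//B3LYP-D3(BJ)/def2-SVP in the gas phase.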